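The reactant, `C[C@@:4]1(C[Si](C)(C)C)[CH:7]=[CH:1][C:6]1=O`, is a four-membered ring ketone with one double bond in the ring. Its quaternary carbon C4 carries a methyl group and a trimethylsilylmethyl group, and it is bonded to the carbonyl carbon C6 on one side and to the alkene carbon C7 on the other. C7 and C1 each bear one hydrogen, and C1 is joined to C6. The silicon atom stands one methylene link away from C4. Both substituents of the ring rest on C4, at one end of the bond that breaks.

Two paths lead from this ring to an open chain. The Z-alkene path is drawn as `C[Si](C)(C)C[C@:4]1(C)[CH:7]=[CH:1][C:6]1=O>>C[Si](C)(C)C/[C:4](C)=[CH:7]\[CH:1]=[C:6]=O`, and the E-alkene path as `C[Si](C)(C)C[C@@:4]1(C)[CH:7]=[CH:1][C:6]1=O>>C[Si](C)(C)C/[C:4](C)=[CH:7]/[CH:1]=[C:6]=O`. The starting rings in these two drawings are mirror images, but either enantiomer can take either path. On both, C6-C4 breaks and the ring opens. In the calculation the other changing bonds are followed by their order, and by bond order is meant the Wiberg bond order in the IAO basis, at B3LYP-D3(BJ)/def2-SVP. C7-C4 rises to a double bond, C1-C7 drops to a single bond, and C6-C1 rises to a double bond. C6 becomes the central carbon of a ketene. The bond changes are the same on the two paths, and the paths go by the name of the new alkene. In the Z-alkene product the trimethylsilylmethyl group stands on the same side of C7-C4 as C1; in the E-alkene product the methyl group stands there.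

Two questions are open. How high is the barrier on each path? And does anything at the transition states, such as the length of the breaking bond, set the two apart?

The optimised saddle point of the Z-alkene path has C6-C4 measuring 2.11 Å at the Z-alkene transition state. The E-alkene path comes to its saddle point with C6-C4 measuring 2.11 Å at the E-alkene transition state.

Now the energies. What follows is electronic energy at ωB97M-V/def2-TZVP on geometries from B3LYP-D3(BJ)/def2-SVP in the gas phase wherever nothing else is named, with each barrier counted from the reactant at its lowest located minimum. For the two barriers, from the Z-alkene path to the E-alkene path the barrier in electronic energy above the reactant at its lowest located minimum at ωB97M-V/def2-TZVP//B3LYP-D3(BJ)/def2-SVP in the gas phase goes down by 3.7 kcal/mol, from 32.4 kcal/mol to 28.7 kcal/mol. With these two numbers in place, the E-alkene path is favoured over the Z-alkene path, of the paths computed.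

What sets the two transition states apart? The bond that breaks is the place to start. C6-C4 at the Z-alkene transition state, 2.11 Å, and that bond at the E-alkene transition state, 2.11 Å, are about the same. And where along its path does each transition state stand? The transition state is central in both paths.

The two open chains can be compared as well, each against its ring. The reaction energy in electronic energy between the reactant and the product, each at its lowest located minimum at ωB97M-V/def2-TZVP//B3LYP-D3(BJ)/def2-SVP in the gas phase on the Z-alkene path, -4.9 kcal/mol, is lower than that on the E-alkene path, -3.2 kcal/mol. The geometries carry barriers of their own: the barrier in electronic energy above the reactant at its lowest located minimum at B3LYP-D3(BJ)/def2-SVP in the gas phase on the Z-alkene path, 28.9 kcal/mol, is higher than that on the E-alkene path, 24.9 kcal/mol.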